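Start with what sits where in the drawing, `CC(C)[C:9]#[N+:8][O-:1].Cl[CH:3]=[CH2:4]>>CC(C)[C:9]1=[N:8][O:1][CH2:4][C@@H:3]1Cl`. On the left stands the nitrile oxide `CC(C)[C:9]#[N+:8][O-:1]`, with the isopropyl group on C9. Its partner is vinyl chloride, `[CH2:4]=[CH:3]Cl`, with the chlorine on C3 and nothing but hydrogens on C4. The other member keeps this partner and swaps one thing, the group on C9: `[O-:1][N+:8]#[C:9]c1ccc(F)cc1` carries a 4-fluorophenyl ring there, with the fluorine at the para position of that ring. The varied group therefore sits directly on a reacting atom. Two bonds form in this step, C9-C3 and O1-C4. C3-C4 drops to a single bond, and the triple bond drawn between C9 and N8 appears as a double bond in the product. The product ring has five atoms: C9, N8, O1, C4 and C3.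

What would the swap be expected to do to the barrier? The forecaster reasoned that the aryl ring would be conjugated with the carbon-nitrogen-oxygen unit. That conjugation was thought to steady the straight starting molecule. The forecaster expected part of it to be lost as C9 bent toward C3. It thought the para fluorine would change little. The forecaster argued that the isopropyl group could not conjugate and would bend more cheaply. It expected the isopropyl member to have the lower barrier, and it guessed a definite size for the gap.

Unless the sentence names something else, read every energy as electronic energy at ωB97M-V/def2-TZVP on geometries from B3LYP-D3(BJ)/def2-SVP in the gas phase and every barrier as measured from the separated molecules. The blind forecast that the isopropyl member would have the lower barrier holds: the barrier in electronic energy above the separated molecules at ωB97M-V/def2-TZVP//B3LYP-D3(BJ)/def2-SVP in the gas phase for the 4-fluorophenyl member, 15.5 kcal/mol, is higher than that for the isopropyl member, 14.4 kcal/mol. As for the size of the gap, the blind forecast of 1.5 kcal/mol for the gap by which the isopropyl member would lie below the other, both barriers taken in electronic energy above the separated molecules at ωB97M-V/def2-TZVP//B3LYP-D3(BJ)/def2-SVP in the gas phase, came out 0.4 kcal/mol too large, which counts as a hit. Stated as a plain difference between the two members, the barrier in electronic energy above the separated molecules at ωB97M-V/def2-TZVP//B3LYP-D3(BJ)/def2-SVP in the gas phase of the isopropyl member lies 1.1 kcal/mol below that of the 4-fluorophenyl member.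

Next come the two transition states, looked at atom by atom. Charges are IAO charges and bond orders are Wiberg bond orders in the IAO basis, at B3LYP-D3(BJ)/def2-SVP. The group was changed on C9. The bond to ask about is C9-C3, then O1-C4 at the other end of the forming ring. How long is each of these bonds in each member, and what charge sits on the three carbons involved? The two members are about the same in the C9-C3 distance, the O1-C4 distance, the charge on C9, the charge on C3 and the charge on C4, all at the transition state. That leaves O1, the oxygen end of the starting molecule, which ends up bonded to C4. The charge on O1 at the transition state of the isopropyl member, -0.32 e, is more negative than that at the transition state of the 4-fluorophenyl member, -0.29 e.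

Where along the path do the two saddle points sit? The transition state is early in both members. And where does the step end? With the ring closed in `CC(C)C1=NOC[C@@H]1Cl` and in `Fc1ccc(C2=NOC[C@@H]2Cl)cc1`, the reaction energy in electronic energy between the separate, relaxed molecules of the two sides at ωB97M-V/def2-TZVP//B3LYP-D3(BJ)/def2-SVP in the gas phase for the 4-fluorophenyl member, -48.8 kcal/mol, and that for the isopropyl member, -48.1 kcal/mol, are about the same. A second pair of barriers closes the comparison: the barrier in electronic energy above the separated molecules at B3LYP-D3(BJ)/def2-SVP in the gas phase for the 4-fluorophenyl member, 10.3 kcal/mol, and that for the isopropyl member, 9.6 kcal/mol, are about the same.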